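Notes on this one, starting with the groups at the reacting atoms as drawn: the alkene `CC/[CH:8]=[CH:3]/[N+](=O)[O-]` carries an ethyl group on C8 and a nitro group on C3, with one hydrogen on each of these two carbons and the ethyl and nitro groups trans across the double bond. Its partner, the nitrile ylide `[CH:6]#[N+:4][CH2-:9]`, has a single hydrogen on C6 and a methylene end at C9, with a formal plus charge on N4 and a formal minus charge on C9. The product side is one molecule, `CC[C@H:8]1[CH:6]=[N:4][CH2:9][C@@H:3]1[N+](=O)[O-]`. The step drawn here, read from left to right, is a 1,3-dipolar cycloaddition of a nitrile ylide to an alkene.

Two new bonds to track. C6-C8 forms between the ylide carbon with the single hydrogen and the alkene carbon with the ethyl group. C9-C3 forms between the methylene end and the alkene carbon with the nitro group. C8-C3 drops to a single bond. No link between atoms is gone on the product side. The new five-membered ring runs C3, C8, C6, N4, C9, and N4 is its one nitrogen. The triple bond between C6 and N4 in the ylide is a double bond in the product, and the formal charges on N4 and C9 are gone. C8 and C3 are stereocentres in the product as drawn.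

One set of geometries, optimised at B3LYP-D3(BJ)/def2-SVP, serves both levels; electronic energies in the gas phase are used throughout; a reaction energy is the difference between the separate, relaxed molecules of the two sides. The reaction energy of this step is -72.8 kcal/mol at M06-2X/def2-TZVP, -76.6 kcal/mol at ωB97M-V/def2-TZVP: the reaction energy shifts by -3.8 kcal/mol. Among the 262 steps counted for this class, shifts run from -4.3 kcal/mol to -3.4 kcal/mol in eight cases of ten, with a median of -3.8 kcal/mol; among those counted, this step lies inside that span. On a further step of the class, the reaction energy at ωB97M-V/def2-TZVP is estimated as the one at M06-2X/def2-TZVP less 3.8 kcal/mol, usually to within 0.5 kcal/mol, that span's farthest reach from its median; it is the shift's spread that the margin measures: how near either level comes to the true value is another matter. On this step -72.8 kcal/mol less 3.8 kcal/mol gives -76.6 kcal/mol, which is the value computed at ωB97M-V/def2-TZVP to the tenth.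

How often such an estimate holds was counted on some computed cases of the class; for further cases it may hold less often.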